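How far along its path does the saddle point of this step stand, and how high is it? Here is the step as drawn, and you can work from it: `C/[N+:4]([CH2-:8])=[CH:5]\C#N.C/[CH:3]=[N:7]/C>>C[N:4]1[CH2:8][C@@H:3](C)[N:7](C)[C@@H:5]1C#N`. As drawn, from left to right, this step is a 1,3-dipolar cycloaddition of an azomethine ylide to an imine. Partner A is `[CH2-:8]/[N+:4](C)=[CH:5]/C#N`, which bears N4, C5 and C8, and partner B is `C/[CH:3]=[N:7]/C`, which bears C3 and N7.

Read the structures with me. In partner A, N4 carries a methyl group and the formal positive charge, C8 is a methylene end with the formal negative charge, and C5 bears the cyano group. In partner B, C3 and N7 share a double bond, and each of them carries a methyl group. Which bonds must form? Two: C5-N7 forms, and C8-C3 forms. What becomes of the double bond in partner B? N7-C3 drops to a single bond, as does N4-C5 in partner A. The product, `C[C@@H]1CN(C)[C@@H](C#N)N1C`, is a five-membered ring with two nitrogens in it.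

That leaves you with open questions. Do the new bonds form in one stage? How far has each come at the saddle point? What does each partner pay to get there?

Go to the transition state. The optimised structure has 2.31 Å for C5-N7 and 2.17 Å for C8-C3 at the transition state. Compare the product, with C5-N7 measuring 1.48 Å at the product end of the path and C8-C3 measuring 1.54 Å. To follow the bonds, note that bond orders are Wiberg bond orders in the IAO basis and charges are IAO charges, at B3LYP-D3(BJ)/def2-SVP. How far has each new bond come? The bond order of C5-N7 at the transition state, 0.28, is smaller than that of C8-C3, 0.40. As progress, C5-N7 has made 28% of its change in bond order at the transition state, and C8-C3 has made 40% of its change in bond order. And what of N7-C3 and C8-N4? This structure carries a bond order of 1.54 for N7-C3 and a bond order of 1.27 for C8-N4. Where does that place it on the path? On average the two forming bonds stand at 34% of their change in bond order, and the calculation adds a synchronicity of 0.83 at the transition state. The transition state is early, and the path runs in one stage.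

Now the energies, with one convention: unless something else is named, an energy here is an electronic energy with zero-point energy at ωB97M-V/def2-TZVP on geometries from B3LYP-D3(BJ)/def2-SVP in the gas phase and a barrier is counted from the complex of the two partners. Which partner gives electrons? Look at the frontier orbitals: the gap from the HOMO of partner A to the LUMO of partner B at B3LYP-D3(BJ)/def2-SVP, 5.4 eV, and the gap from the HOMO of partner B to the LUMO of partner A at B3LYP-D3(BJ)/def2-SVP, 5.3 eV, are about the same. What does it cost to bend each partner into shape? In the calculation, the electronic distortion energy of partner A at B3LYP-D3(BJ)/def2-SVP in the gas phase, 12.7 kcal/mol, is larger than that of partner B, 10.7 kcal/mol. Once bent, the two meet with an electronic interaction energy of -18.9 kcal/mol between the two distorted partners at the transition state at B3LYP-D3(BJ)/def2-SVP in the gas phase.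

How high, then, is the climb? The calculation gives a barrier of 13.3 kcal/mol in electronic energy with zero-point energy above the complex of the two partners at ωB97M-V/def2-TZVP//B3LYP-D3(BJ)/def2-SVP in the gas phase. And where does the step end? It ends with a reaction energy of -38.9 kcal/mol in electronic energy with zero-point energy between the minima at the two ends of the path at ωB97M-V/def2-TZVP//B3LYP-D3(BJ)/def2-SVP in the gas phase.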